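The azide `C[N:2]=[N+:4]=[N-:3]` carries a methyl group on N2. N2 is double-bonded to the central N4, which bears a formal positive charge, and N4 is double-bonded to the terminal N3, which bears a formal negative charge and has no substituent. The alkene `C[C:6](C)=[CH:7]Oc1ccccc1` has its double bond between C6 and C7. C6 carries two methyl groups and no hydrogen. C7 carries one hydrogen and a phenoxy group, attached through the oxygen atom. The two ends of the alkene are therefore different, and so are the two ends of the azide. The drawn product is `C[N:2]1[N:4]=[N:3][C:6](C)(C)[C@H:7]1Oc1ccccc1`. As drawn, from left to right, this step is a 1,3-dipolar cycloaddition of an azide to an alkene. Every atom of the two reactants reappears in the product, whose ring consists of three nitrogen atoms in a row and two carbon atoms. Reading the two sides against each other, two bonds form: N2-C7 joins the methyl-bearing nitrogen to the carbon with the phenoxy group, and N3-C6 joins the terminal nitrogen to the carbon with the two methyl groups. C7-C6 drops to a single bond, and N2-N4 drops to a single bond. The formal charges on N4 and N3 are absent from the drawn product.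

The drawing gives connections; energies and bond orders have to come from the calculation. Energies are given in electronic energy at B3LYP-D3(BJ)/def2-SVP in the gas phase and a barrier is counted from the complex of the two partners, unless something else is named. By bond order is meant the Wiberg bond order in the IAO basis. The path has a single stage. The pairs to look at along the path are N2 with C7 and N3 with C6: the point at 26% of the stretch of the path in which the bonds change has an electronic energy at B3LYP-D3(BJ)/def2-SVP in the gas phase of 20.4 kcal/mol above the complex of the two partners, with 2.37 Å for N2-C7 (bond order 0.17), 2.21 Å for N3-C6 (0.23). Where does the transition state lie on this path? The transition state lies at 40% of the stretch of the path in which the bonds change. How far has the making of the two new bonds come at that point? The two forming bonds have made 35% of their change in bond order at the transition state, on average: by that measure (under 40% early, over 60% late) it is early; where it lies on the way, in per cent of the stretch, is another measure. How high is the barrier? The step has a barrier that comes to 22.0 kcal/mol in electronic energy above the complex of the two partners at B3LYP-D3(BJ)/def2-SVP in the gas phase. Beside it stands a barrier that comes to 26.7 kcal/mol in electronic energy above the complex of the two partners at ωB97M-V/def2-TZVP//B3LYP-D3(BJ)/def2-SVP in the gas phase. Then the bonds to look at are N2-C7 and N3-C6: the point at 76% of the stretch of the path in which the bonds change has an electronic energy at B3LYP-D3(BJ)/def2-SVP in the gas phase of 7.5 kcal/mol above the complex of the two partners, with 1.90 Å for N2-C7 (bond order 0.66), 1.62 Å for N3-C6 (0.85). The point at 76% of that stretch is not the path's end: its energy stands 29.8 kcal/mol above the minimum at the product end of the path. The path has a reaction energy of -22.3 kcal/mol in electronic energy between the minima at the two ends of the path at B3LYP-D3(BJ)/def2-SVP in the gas phase.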